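What can be read off the drawing alone? The step as drawn is `C(n1c([nH]c(c(c1)C)=O)=O)[CH2:7][C@@H:2]([O:1][C:9](C)=[O:6])CCCO>>[OH:6][C:9](C)=[O:1].O=c1[nH]c(c(C)cn1C/[CH:7]=[CH:2]\CCCO)=O`. C2 carries the acetate oxygen O1, a three-carbon chain ending in a hydroxyl group, and its neighbour C7. C7 carries H7 and a methylene group, and that methylene is bonded to a nitrogen of the ring. O1 is bonded to C9, which also carries the carbonyl oxygen O6 and a methyl group.

The reaction is a loss of acetic acid from an acetate.

Which bonds have to change? Two bonds break, O1-C2 and C7-H7, and one forms, O6-H7. H7 is bonded to C7 in the reactant and to O6 in the product. The drawing asks for more at the same time: C2-C7 rises to a double bond, C9-O6 turns into a single bond, and C9-O1 rises to a double bond. O1 is bonded to C9 on both sides.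

None of this tells us what the saddle point looks like. A sceptic needs reference values for the bonds concerned. The optimised reactant has O1-C2 measuring 1.45 Å in the path's first minimum and a C7-H7 distance of 1.09 Å at the path's start. For the bond that forms, the reference is an O6-H7 distance of 0.98 Å at the path's end.

How far is O1 from C2 at the saddle, and where is H7 between C7 and O6? The computed structure has O6-H7 measuring 1.35 Å and O1-C2 at 2.08 Å and C7-H7 at 1.28 Å at the transition state.

Distances are one measure; what do the bonds themselves look like? For that second measure, bond orders are Wiberg's, computed with GFN2-xTB. For the three bonds that are drawn as made or broken, the computation shows an O6-H7 bond order of 0.31 at the saddle point, an O1-C2 bond order of 0.29 and a C7-H7 bond order of 0.51.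

What about the three bonds whose order shifts? Around C9 the calculation yields a C9-O6 bond order of 1.42 and a C9-O1 bond order of 1.46. Between the two carbons that become doubly bonded stands a C2-C7 bond order of 1.35.

Only now can the energy be asked for. For all energies here, gas-phase electronic energy is meant, measured from the reactant-side minimum. The geometries and energies were taken from OrbMol v2, a neural network potential. The potential approximates ωB97M-V with def2-TZVPD. A small network trained on similar steps at the potential's target DFT level corrected each electronic energy. How high is the saddle point? This step has a 49.6 kcal/mol barrier. The barrier is that of one starting conformer.

And where does the step finish? The calculation assigns it a 13.1 kcal/mol reaction energy, from the first minimum to the last, where the products remain together as one complex. Electronic energies hold no zero-point energy, while a hydrogen moves in this step. Not drawn is a hydrogen bond at the transition state and at the end, from a hydroxyl hydrogen to O1.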